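`[CH2:2]=[N+:9]=[N-:6].CO[C:8](C)=[CH2:3]`

How far along its path does the saddle point of this step lie, how does that go with the reaction energy, and does this step go with its class?

The reacting atoms at the saddle point form a ring of five atoms: C2, N9, N6, C3 and C8. The step as drawn is `[CH2:2]=[N+:9]=[N-:6].CO[C:8](C)=[CH2:3]>>CO[C@:8]1(C)[CH2:2][N:9]=[N:6][CH2:3]1`. As drawn, from left to right, this step is a 1,3-dipolar cycloaddition of a diazo compound to an alkene.

The diazo compound `[CH2:2]=[N+:9]=[N-:6]` is diazomethane. Its chain of three atoms runs from C2 through N9 to N6. C2 is a methylene carbon with two hydrogens and no further group, N9 is the central nitrogen with a formal positive charge, and N6 is the terminal nitrogen with a formal negative charge. The double bond of the alkene `CO[C:8](C)=[CH2:3]` joins C8 to C3. C3 is a methylene end with two hydrogens. C8 is the substituted end: it bears a methoxy group, attached through oxygen, and a methyl group, and it carries no hydrogen. The oxygen of the methoxy group is bonded to C8 and to a methyl group of its own, so the alkene holds two methyl groups, one on carbon and one on oxygen. Every substituent of the step thus sits on C8 or stands beyond it, and C3 has C8 as its one carbon neighbour.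

Two bonds form, one between two carbons and one between nitrogen and carbon. Each end of the chain of three atoms meets one end of the double bond. C2-C8 joins the carbon of the diazo compound to the substituted end of the alkene. N6-C3 joins the terminal nitrogen to the methylene end. C2-N9 drops to a single bond. C8-C3 drops to a single bond. On both sides of the arrow N9-N6 is drawn as a double bond.

The product `CO[C@:8]1(C)[CH2:2][N:9]=[N:6][CH2:3]1` holds a ring of five atoms, which runs from C8 to C2, on to N9 and N6, then to C3 and back to C8. In this product N9 and N6 carry no formal charge, and C2 and C3 are methylene groups, each bonded to one nitrogen. The methoxy group and the methyl group remain on C8, which stands between C2 and C3.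

At B3LYP-D3(BJ)/def2-SVP in the gas phase: electronic energies, counted from the complex of the two partners; a bond's progress is the share made of its change in Wiberg bond order between the path's two ends. The step has a barrier of 26.1 kcal/mol and a reaction energy of -20.7 kcal/mol. The saddle point in numbers: C2-C8 2.20 Å (bond order 0.37) and N6-C3 2.27 Å (bond order 0.34). At the saddle point the two forming bonds have come 36% of their way on the mean; its class, 657 steps computed alike, has a median of 34%, with eight of ten from 27% to 39%: this step lies inside that span. Cut in two at their median reaction energy, -23.3 kcal/mol, these steps part so: the more downhill half has its saddle points at a median of 32%, the other half at 37%: in this class the bonds have come less far at the saddle points of the more downhill steps; this step is of the less downhill half. Its class beside two others computed alike, in the order of their median reaction energies; each gives that median and the median of how far the bonds have come at the saddle points: an intramolecular Diels-Alder reaction, 166 steps: -36.3 kcal/mol, 35%; this step's class, 657 steps: -23.3 kcal/mol, 34%; a loss of dihydrogen from a cyclohexa-1,4-diene to an arene, 45 steps: -3.4 kcal/mol, 47%. Eight of ten or more of the steps of this step's class keep within 7 points of its median; allow for as much on a next step of the class; less far the more downhill that next step is. For steps of this kind the more reliable ωB97M-V/def2-TZVP puts the reaction energy about 8 kcal/mol lower than B3LYP-D3(BJ)/def2-SVP does, which would make it about -29 kcal/mol for this step. At ωB97M-V/def2-TZVP the median reaction energy for this step's class would be about -31 kcal/mol in place of -23.3 kcal/mol.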